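A: The forecaster could see the two drawn structures, the list of bonds that change, and the setting of the calculation. It could see no energy, no length and no bond order. The reactant is `C[C:4](=[NH2+])[N:6]([NH-:5])[CH3:1]`, the product `[H]/[N:5]=[N:6]\[C:4](C)(N)[CH3:1]`.

B: What do the drawings say by themselves?

A: The methyl carbon C1 sits on N6 in the reactant and on C4 in the product. C4-C1 forms and C1-N6 breaks. C4 and N6 are neighbours, so the three reacting atoms make a three-membered ring at the saddle point. N5 carries a formal negative charge in the reactant and is doubly bonded to N6 in the product, while the double bond from C4 to the iminium nitrogen drops to a single bond.

B: How did the forecaster argue toward a barrier?

A: The forecaster reasoned that a methyl shift onto a carbon lacking a truly empty orbital would be electronically unfavourable. It expected the methyl group to be largely detached from N6 and only weakly bound to C4. The forecaster thought two things should help: the lone pair on N5 could push in toward N6, and C4 should be electrophilic. Against that, the forecaster argued that the reactant would give up the conjugation of its amidinium unit.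

B: And the geometry?

A: The forecaster pictured the methyl group bridging C4 and N6. It expected the forming contact to be the longer of the two. The forecaster judged that the stretch of the one and the approach of the other should amount to a central transition state.

The RGD1 data set reports no path followed from this saddle point at a DFT level; it assigned the saddle point to this reaction with a trained classifier. The saddle point and the energies are the set's: electronic energies at B3LYP-D3/TZVP in the gas phase, each side as the set optimised it. Ours, at B3LYP-D3(BJ)/def2-SVP on the set's geometries, are the bond orders (Wiberg, IAO basis) and the IAO charges.

B: Where does C1 stand at the saddle point?

A: The optimised geometry has C4-C1 measuring 2.27 Å at the transition state. For that distance, the forecast of 2.20 Å for C4-C1 came out 0.07 Å too short, which counts as a hit.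

B: And the bond to nitrogen?

A: There the structure shows C1-N6 measuring 1.97 Å. The forecast of 2.05 Å for C1-N6 came out 0.08 Å too long, which counts as a hit.

B: How far has each bond changed, by bond order?

A: In shares of the change: C4-C1 stands at 27% of its change in bond order, and C1-N6 stands at 57% of its change in bond order. Over both, the two forming and breaking bonds have made 42% of their change in bond order on average. On the look of the transition state, the blind forecast that the transition state would be central holds: the saddle point is central.

B: What of the two other bonds at N6?

A: The analysis assigns a bond order of 1.51 for N6-N5 at the transition state and a bond order of 1.25 for C4-N6.

B: Now the energies. What does the step give back?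

A: The calculation finds a -16.2 kcal/mol reaction energy. The way back has a 63.0 kcal/mol reverse barrier above the product.

B: And forward?

A: The forward climb comes out as a barrier of 46.8 kcal/mol above the reactant. As to that height, the blind forecast of 60.0 kcal/mol for the barrier came out 13.2 kcal/mol too high.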